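`C[C@:3]1([C:1](=O)C2CC2)[CH:9]=[CH:7][CH:8]=[CH:2]1`

As drawn, ring carbon C3 carries two groups beyond its ring bonds, a methyl group and an acyl group whose carbonyl carbon C1 bears a cyclopropyl ring: `C[C@:3]1([C:1](=O)C2CC2)[CH:9]=[CH:7][CH:8]=[CH:2]1>>C[C:3]1=[CH:2][CH:8]=[CH:7][C@@H:9]1[C:1](=O)C1CC1`. As drawn, from left to right, this step is a [1,5]-sigmatropic shift of an acyl group around a cyclopentadiene ring. The ring of the reactant has five members, C3, C9, C7, C8 and C2, all of them carbon. It holds two double bonds, one between C9 and C7 and one between C8 and C2, and the single bond C7-C8 links them. C9 and C2 are the two ring neighbours of C3, and each bears one hydrogen, as do C7 and C8. C3 bears no hydrogen: its four bonds run to C2, C9, the methyl carbon and C1, and despite the mark in the drawing it is not a stereocentre, as its two ring branches are identical. The carbonyl oxygen and the cyclopropyl ring stay on C1 through the step, and the methyl group stays on C3. C1-C3 breaks and C1-C9 forms, so the acyl group passes from C3 to its ring neighbour C9. In the ring, C3-C2 rises to a double bond and C7-C8 rises to a double bond. C9-C7 drops to a single bond and C8-C2 drops to a single bond. The product, `C[C:3]1=[CH:2][CH:8]=[CH:7][C@@H:9]1[C:1](=O)C1CC1`, has its stereocentre at C9, which now bears a hydrogen and the acyl group, and C3 now bears the methyl group alone as its substituent outside the ring. Geometries from B3LYP-D3(BJ)/def2-SVP; on them electronic energies in the gas phase, barriers from the reactant at its lowest located minimum. At M06-2X/def2-TZVP this step's barrier is 21.2 kcal/mol, at ωB97M-V/def2-TZVP 23.0 kcal/mol: a move by +1.8 kcal/mol. That move has a median of +1.6 kcal/mol in its class (136 steps computed alike) and runs from +1.2 kcal/mol to +1.9 kcal/mol in eight of ten: this step lies inside that span. For a next step of this class computed alike: add the class's median to the barrier at M06-2X/def2-TZVP and allow for 0.4 kcal/mol: in eight of ten or more of these steps the sum lay that near the barrier at ωB97M-V/def2-TZVP. For this step too the sum came within the allowance: 22.8 kcal/mol, 0.2 kcal/mol from its barrier at ωB97M-V/def2-TZVP; with nothing added the two barriers lie 1.8 kcal/mol apart; this step is itself among the 136 steps counted.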